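`[H]/N=[C:4](\[N:7]=[CH:8]\C(C)O)[CH3:6]`

At the saddle point the reacting atoms C6, C4, N7 and H6 form a ring of four atoms. The ring belongs to that one structure on the path; in the reactant `[H]/N=[C:4](\[N:7]=[CH:8]\C(C)O)[CH3:6]` the hydrogen H6 is one of the hydrogens of the methyl carbon C6, and C6 is attached to C4, which in turn carries N7.

What happens in the step? H6 moves across from carbon to nitrogen. The bond C6-H6 breaks and the bond N7-H6 forms. In the product `[H]/N=[C:4](\[NH+:7]=[CH:8]\[C@H](C)O)[CH2-:6]` the carbon C6 is drawn with a negative formal charge and N7 with a positive one, while the hydroxyl-bearing carbon beyond C8 takes no part.

Where do the structures come from? The saddle point and the minima on both sides of it were optimised once, and every further level only re-evaluates the energy on those structures. As for the convention, the level is B3LYP-D3(BJ)/def2-SVP in the gas phase and the energies are given in electronic energy, unless something else is named; a barrier is counted from the minimum at the reactant end of the path.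

How far does the barrier move when the level is changed, and in which direction? How high is it at each level?

The dispersion term comes up as the opening item: at B3LYP-D3(BJ)/def2-SVP, in electronic energy, the D3(BJ) dispersion term moves the barrier, counted from the minimum at the reactant end of the path, by 0.4 kcal/mol, which counts as about the same.

Next comes a change of both the density functional and the basis set: going from B3LYP-D3(BJ)/def2-SVP to M06-2X/def2-TZVP//B3LYP-D3(BJ)/def2-SVP, in electronic energy in the gas phase, raises the barrier, counted from the minimum at the reactant end of the path, by 4.3 kcal/mol.

The remaining level is treated the same way: going from B3LYP-D3(BJ)/def2-SVP to ωB97M-V/def2-TZVP//B3LYP-D3(BJ)/def2-SVP, in electronic energy in the gas phase, raises the barrier, counted from the minimum at the reactant end of the path, by 5.6 kcal/mol.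

With the shifts told, the heights themselves can be set side by side for this hydrogen transfer: keeping the structures of the saddle point and of the minima on both sides as B3LYP-D3(BJ)/def2-SVP gave them, the barrier in electronic energy above the minimum at the reactant end of the path in the gas phase is 66.9 kcal/mol at B3LYP-D3(BJ)/def2-SVP, 67.3 kcal/mol at B3LYP/def2-SVP, 71.1 kcal/mol at M06-2X/def2-TZVP and 72.5 kcal/mol at ωB97M-V/def2-TZVP.

What does the step cost between its two minima? At the level of the geometries the calculation finds a reaction energy in electronic energy between the minima at the two ends of the path at B3LYP-D3(BJ)/def2-SVP in the gas phase that comes to 50.3 kcal/mol. Leaving out the dispersion term yields a reaction energy in electronic energy between the minima at the two ends of the path at B3LYP/def2-SVP//B3LYP-D3(BJ)/def2-SVP in the gas phase that comes to 50.6 kcal/mol. The single points on the same structures continue with a reaction energy in electronic energy between the minima at the two ends of the path at M06-2X/def2-TZVP//B3LYP-D3(BJ)/def2-SVP in the gas phase that comes to 52.5 kcal/mol. The series closes with a reaction energy in electronic energy between the minima at the two ends of the path at ωB97M-V/def2-TZVP//B3LYP-D3(BJ)/def2-SVP in the gas phase that comes to 55.0 kcal/mol.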